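How far along its path does the saddle point of this step lie, and does the step go with others of its class?

Let us start with what the two structures carry at their reacting atoms. One molecule is `CC(C)/[CH:1]=[S+:8]/[O-:2]`. Its carbon, C1, bears one hydrogen and an isopropyl group, and it is joined by a double bond to S8. That sulfur carries a positive formal charge and is joined by a single bond to O2, which carries a negative formal charge. So the reacting chain of this molecule runs C1, S8, O2, and the only group on it beyond the hydrogen is the isopropyl group on C1.

The other molecule is `O=C(C(F)(F)F)[CH:7]=[CH2:9]`. Its double bond joins C7 and C9. C9 is a bare methylene end, with two hydrogens and no group. C7 bears one hydrogen and a ketone group, and the carbonyl carbon of that ketone bears a trifluoromethyl group. The ketone therefore stands directly on one reacting carbon, and its carbonyl and its three fluorines sit beyond that carbon.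

Written out as a whole, the step is `CC(C)/[CH:1]=[S+:8]/[O-:2].O=C(C(F)(F)F)[CH:7]=[CH2:9]>>CC(C)[C@@H:1]1[S:8][O:2][C@@H:7](C(=O)C(F)(F)F)[CH2:9]1`.

As drawn, from left to right, this step is a 1,3-dipolar cycloaddition of a sulfine (a thiocarbonyl oxide) to an alkene.

Now let us follow the atoms through the drawing. The new bond C1-C9 forms between the carbon with the isopropyl group and the methylene end. The new bond O2-C7 forms between the oxygen and the carbon with the ketone group. No bond breaks. C1-S8 drops to a single bond, and C9-C7 drops to a single bond. S8-O2 is drawn as a single bond on both sides, and the drawn product has no formal charge on S8 or O2.

A ring closes through C1, S8, O2, C7 and C9. In the product C1 still bears the isopropyl group, C7 still bears the ketone group, and C9 is a methylene group of the ring. Both C1 and C7 are drawn with a defined configuration.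

At the saddle point the reacting atoms form a ring of five atoms, and the transition state is exo, with the ketone's carbonyl group s-cis to the reacting C7-C9 double bond.

A bond's progress is the share made of its change in Wiberg bond order from end to end of the path; the energies, electronic, in the gas phase, at B3LYP-D3(BJ)/def2-SVP, count from the complex of the two partners.

13.0 kcal/mol is the barrier, -32.8 kcal/mol the reaction energy.

The saddle point in numbers: C1-C9 2.03 Å (bond order 0.50) and O2-C7 2.37 Å (bond order 0.24).

The 299 steps of its class, computed alike, have a median of 37% for how far the two forming bonds have come at the saddle point, and eight of ten lie between 33% and 39%; here it is 37% on the mean: this step lies inside that span.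

Halved at the median of their reaction energies, -30.6 kcal/mol, these steps show a median of 36% at the saddle points of the more downhill half and of 38% in the other half: in this class the bonds have come less far at the saddle points of the more downhill steps; this step is of the more downhill half.

Three classes computed alike, in the order of their median reaction energies, each with that median and with the median of how far the bonds have come at its saddle points: 149 steps of the kind a 1,3-dipolar cycloaddition of a nitrile imine to an alkyne: -107.9 kcal/mol, 15%; this step's own class, 299 steps: -30.6 kcal/mol, 37%; 90 steps of the kind a retro-Diels-Alder loss of an alkyne from a 7-oxanorbornadiene to a furan: +11.2 kcal/mol, 60%.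

In this step's class the bonds have come within 4 points of the class's median in eight of ten or more of the steps: so much to allow for on a next step of the class; less far the more downhill that next step is. A basis as small as def2-SVP describes oxidised sulfur poorly. On the same geometries the more reliable ωB97M-V/def2-TZVP gives this step a barrier of 20.9 kcal/mol and a reaction energy of -28.0 kcal/mol. At ωB97M-V/def2-TZVP the median reaction energy for this step's class would be about -27 kcal/mol in place of -30.6 kcal/mol.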